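The forecaster could see the drawing of the step and the bonds that change, and no number from the calculation. The drawing is this: `C[C@@H:1]1[CH:9]=[C:6](c2cccc(F)c2)[CH2:2][C:3](=O)[O:8]1>>C/[CH:1]=[CH:9]\[C:6](c1cccc(F)c1)=[CH2:2].O=[C:3]=[O:8]`. The step drawn here, read from left to right, is a retro-hetero-Diels-Alder loss of carbon dioxide from a 3,6-dihydro-2-pyranone to a diene.

The reactant has a six-membered ring that holds an ester group. Going round the ring from C1, which carries the methyl group, one meets C9, then C6 with the fluorophenyl group, then the methylene carbon C2, then the carbonyl carbon C3, then the ring oxygen O8, which is bonded to C1. C2-C3 breaks and C1-O8 breaks, and carbon dioxide leaves with C3 and O8. In the same step C6-C9 drops to a single bond, while C2-C6 and C9-C1 each rise to a double bond, and these carbons make up the diene. O8-C3 rises to a double bond in carbon dioxide.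

From these structures the forecaster reasoned that the ring would open in one pericyclic event. It reasoned that two strong sigma bonds would have to be largely broken before the new pi system paid back the cost. It expected the gain from fragmentation to trim that cost. The forecaster argued that C1 would pick up positive character as the carbon-oxygen bond stretched, and that O8 would carry the negative end. The methyl group and the growing conjugation with C9 should stabilize that positive character. This polar side of the step should send C1-O8 ahead of C2-C3, so the forecaster expected the carbon-oxygen bond to be the longer of the two at the transition state. The forecaster judged that the transition state would sit centrally between reactant and product, with the diene only partly formed.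

Now the calculation. The saddle point has a single imaginary frequency of 445i cm-1, and the path runs in one stage.

Start with the carbon-carbon bond that has to break. The ring starts with a C2-C3 distance of 1.52 Å at the reactant end of the path, and the saddle point has a C2-C3 distance of 1.72 Å at the transition state. The forecast of 2.15 Å for C2-C3 came out 0.43 Å too long.

The carbon-oxygen bond is the next one to look at. The ring starts with a C1-O8 distance of 1.44 Å at the reactant end of the path, and the saddle point has a C1-O8 distance of 2.29 Å at the transition state. The forecast of 2.30 Å for C1-O8 came out 0.01 Å too long, which counts as a hit.

For a second measure of these bonds, the bond orders are of Wiberg's kind, in the IAO basis and the charges are IAO charges, at B3LYP-D3(BJ)/def2-SVP. The bond order of C2-C3 at the transition state, 0.67, is larger than that of C1-O8, 0.23. The carbons of the diene show a bond order of 1.22 for C2-C6 at the transition state and a bond order of 1.47 for C9-C1, and the ring double bond between them shows a bond order of 1.39 for C6-C9. On the carbon dioxide side stands a bond order of 1.51 for O8-C3.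

Next, the progress of the two breaking bonds. C2-C3 has made 31% of its change in bond order, and C1-O8 has made 75% of its change in bond order. The two breaking bonds have made 53% of their change in bond order on average. Beside that stands a synchronicity of 0.58 at the transition state. Of the stretching of the two breaking bonds in the imaginary mode, C2-C3 makes up 46%. For the place of the saddle point on the path, the blind forecast that the transition state would be central holds: the transition state is central.

That leaves the energy of the step. The level is PBE0-D3(BJ)/def2-TZVP//B3LYP-D3(BJ)/def2-SVP in the gas phase and the energies are given in free energy (low modes after Grimme, 1 atm), unless something else is named; a barrier is counted from the reactant at its lowest located minimum. For the whole step the calculation finds a reaction energy of -6.3 kcal/mol in free energy (low modes after Grimme, 1 atm) between the separate, relaxed molecules of the two sides at PBE0-D3(BJ)/def2-TZVP//B3LYP-D3(BJ)/def2-SVP in the gas phase. Then comes the climb to the saddle point. Keeping the structures of the saddle point and of the minima on both sides as B3LYP-D3(BJ)/def2-SVP gave them, the barrier in free energy (low modes after Grimme, 1 atm) above the reactant at its lowest located minimum in the gas phase is 38.0 kcal/mol at B3LYP-D3(BJ)/def2-SVP, 44.3 kcal/mol at M06-2X/6-311+G(d,p), 45.6 kcal/mol at M06-2X/def2-TZVP, 43.2 kcal/mol at PBE0-D3(BJ)/def2-SVP and 41.0 kcal/mol at PBE0-D3(BJ)/def2-TZVP. The blind forecast of 37.0 kcal/mol for the barrier in free energy (low modes after Grimme, 1 atm) above the reactant at its lowest located minimum at PBE0-D3(BJ)/def2-TZVP//B3LYP-D3(BJ)/def2-SVP in the gas phase came out 4.0 kcal/mol too low.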